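The bonds to make and break in `C[CH:5](C)[C:1](O)(C[C:2](N)=[O:9])[OH:7]>>C[CH:5](C)[C:2](N)(C[C:1](O)=[O:7])[OH:9]` are these: C5-C2 and O9-H7 form, C1-C5 and O7-H7 break. A carbon-carbon bond forms, a hydrogen-oxygen bond forms, a carbon-carbon bond breaks, a hydrogen-oxygen bond breaks, a carbon-oxygen single bond becomes a double bond and a carbon-oxygen double bond becomes a single bond: this pattern the step shares with the other members of its class, steps that start from one molecule, all from two public data sets, all recomputed alike. For the class it counts which bonds change and which of them share an atom, nothing else in the molecule; no member has more than 10 non-hydrogen atoms.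

The starting material carries two functions on one chain, a geminal diol at C1 and a primary amide at C2, and one methylene carbon joins these two carbons. C1 holds four groups: that methylene, the hydroxyl group O7-H7, a second hydroxyl group, and an isopropyl group attached through C5. C5 is a methine carbon with two methyl groups and one hydrogen. C2 holds three: the methylene, an amino group, and O9 as its carbonyl oxygen. H7 is the one hydrogen that changes partner. C1-O7 rises to a double bond, and C2-O9 drops to a single bond. The reacting atoms at the saddle point form a ring of six atoms: C1, O7, H7, O9, C2 and C5; the methylene carbon stands outside that ring. New in the product are a carboxylic acid at C1, with O7 as its carbonyl oxygen and the second hydroxyl group as its acid hydroxyl, and at C2 a carbon bearing the isopropyl group, the amino group, the hydroxyl group O9-H7 and the methylene carbon. The product is an isomer of the starting material, and neither carries a formal charge.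

Electronic energies in the gas phase, barriers from the minimum at the reactant end of the path; both levels on geometries from B3LYP-D3(BJ)/def2-SVP. From B3LYP-D3(BJ)/def2-SVP to ωB97M-V/def2-TZVP this step's barrier goes from 63.0 kcal/mol to 70.8 kcal/mol: by +7.8 kcal/mol. Eight of ten of the 178 steps of its class computed alike show a move between +1.9 kcal/mol and +7.0 kcal/mol, with a median of +4.3 kcal/mol: this step lies over the upper end of that span. For a next step of this class computed alike, add the class's median to its barrier at B3LYP-D3(BJ)/def2-SVP and allow 2.7 kcal/mol either way for the barrier at ωB97M-V/def2-TZVP: the sum lay that near in eight of ten or more of the steps counted. If nothing is added, this step's barrier at B3LYP-D3(BJ)/def2-SVP is 7.8 kcal/mol off the one at ωB97M-V/def2-TZVP; adding the median gives 67.3 kcal/mol and leaves 3.5 kcal/mol: outside the allowance. This step is one of the 178 steps counted.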